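In `C[C:3](=O)[O:2]O[C:9](N)=[O:6]>>C[C:3](=O)[O:6][C:9]1(N)O[O:2]1`, C9-O2 and C3-O6 have to be made, C3-O2 has to be broken, and C9-O6 drops to a single bond. The class of this step gathers steps that start from one molecule, drawn from two public data sets and recomputed alike, in each of which, as here, two carbon-oxygen bonds form, a carbon-oxygen bond breaks and a carbon-oxygen double bond becomes a single bond. The class takes in which changing bonds share an atom and leaves out all else in a structure; in size the members go up to 10 non-hydrogen atoms.

The reactant is an unsymmetrical peroxide with two different carbonyl groups at its ends. O2 is the peroxide oxygen bonded to C3, and the other peroxide oxygen, which carries no label, is bonded to C9. C3 is the carbonyl carbon of an acetyl group, bearing a methyl group and a doubly bonded oxygen as well as O2. C9 is the carbon of a carbamoyl group, bearing an amino group and the doubly bonded O6 as well as the unlabelled peroxide oxygen. The reacting atoms C3, O2, C9 and O6 form a ring of four atoms at the saddle point. The product `C[C:3](=O)[O:6][C:9]1(N)O[O:2]1` contains a new three-membered ring made up of C9, O2 and the unlabelled oxygen, and O6 now bridges C3 and C9. C3 now bears O6 in place of O2, and C9 now carries four single bonds, to the amino nitrogen, to O6 and to both ring oxygens.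

On geometries from B3LYP-D3(BJ)/def2-SVP throughout: electronic energies in the gas phase, with barriers from the minimum at the reactant end of the path. At M06-2X/def2-TZVP this step's barrier is 55.2 kcal/mol, at ωB97M-V/def2-TZVP 52.5 kcal/mol: a move by -2.7 kcal/mol. Over 72 steps of the class, computed alike, that change has a median of -3.0 kcal/mol; its middle eight tenths run from -3.9 kcal/mol to -2.4 kcal/mol: this step lies inside that span. For a next step computed alike expect the barrier at ωB97M-V/def2-TZVP within 0.9 kcal/mol of its barrier at M06-2X/def2-TZVP plus the class's median: in the class itself that held for eight of ten or more of the steps. This step's own barriers, 55.2 kcal/mol at M06-2X/def2-TZVP and 52.5 kcal/mol at ωB97M-V/def2-TZVP, differ by 2.7 kcal/mol; adding the median gives 52.2 kcal/mol and leaves 0.3 kcal/mol: within the allowance. This step is one of the 72 steps counted.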